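Take the bonds that have to be made and broken in `c1ccc(-c2c[c:2]([O:3][CH2:1][CH:9]=[CH2:5])[cH:6][cH:4][cH:8]2)nc1>>C1=C(c2ccccn2)[CH:8]=[CH:4][C@H:6]([CH2:5][CH:9]=[CH2:1])[C:2]1=[O:3]`: C6-C5 forms and O3-C1 breaks. Where do you find these atoms? C2 is the ring carbon that carries O3, and C6 is its neighbour in the ring, bearing a hydrogen. From O3 the allyl chain runs through C1 and C9 to C5, a methylene end. So the methylene end of the chain has to reach C6, while O3 lets go of C1.

What else do the drawn structures ask of you? C2-O3 rises to a double bond, C9-C5 drops to a single bond, and C1-C9 rises to a double bond. Inside the ring, C6-C2 and C6-C4 each drop to a single bond, and C4-C8 rises to a double bond. In the product, C6 holds its hydrogen and the allyl chain, and C2 is a ketone carbon in the six-membered ring. The pyridine ring stays on its own ring carbon.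

The step drawn here, read from left to right, is a Claisen-type [3,3]-sigmatropic rearrangement of an allyl vinyl or allyl aryl ether, sulfide or amine.

The saddle point and the minima on both sides were optimised at B3LYP-D3(BJ)/def2-SVP, and the other levels you meet here are single points on those geometries. At the saddle point, six of the labelled atoms form a ring, in a boat shape. Energies are given in electronic energy at B3LYP-D3(BJ)/def2-SVP in the gas phase and a barrier is counted from the reactant at its lowest located minimum, unless something else is named.

Now your open questions. If you keep those geometries and change the level, which way does the barrier shift, and by how much? How high is the barrier at each level? And what becomes of the reaction energy?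

Start with B3LYP-D3(BJ)/def2-TZVP, then take M06-2X/def2-TZVP. Going from B3LYP-D3(BJ)/def2-SVP to B3LYP-D3(BJ)/def2-TZVP//B3LYP-D3(BJ)/def2-SVP, in electronic energy in the gas phase, lowers the barrier, counted from the reactant at its lowest located minimum, by 2.3 kcal/mol. And the second of these levels? Going from B3LYP-D3(BJ)/def2-SVP to M06-2X/def2-TZVP//B3LYP-D3(BJ)/def2-SVP, in electronic energy in the gas phase, raises the barrier, counted from the reactant at its lowest located minimum, by 8.1 kcal/mol.

So what are the barriers themselves? In the calculation, the barrier in electronic energy above the reactant at its lowest located minimum in the gas phase, always with the saddle point and the minima on both sides as optimised at B3LYP-D3(BJ)/def2-SVP, comes to 38.1 kcal/mol at B3LYP-D3(BJ)/def2-SVP, 35.8 kcal/mol at B3LYP-D3(BJ)/def2-TZVP and 46.2 kcal/mol at M06-2X/def2-TZVP.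

Now turn to the product against the reactant. For this pair, the calculation gives a reaction energy of 10.2 kcal/mol at B3LYP-D3(BJ)/def2-SVP in the gas phase, in electronic energy, between the reactant and the product, each at its lowest located minimum. With the next level you have a reaction energy of 9.2 kcal/mol at B3LYP-D3(BJ)/def2-TZVP//B3LYP-D3(BJ)/def2-SVP in the gas phase, in electronic energy, between the reactant and the product, each at its lowest located minimum. The remaining level brings a reaction energy of 11.8 kcal/mol at M06-2X/def2-TZVP//B3LYP-D3(BJ)/def2-SVP in the gas phase, in electronic energy, between the reactant and the product, each at its lowest located minimum.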